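Two bonds have to be made in `Cl[C:5]#[N+:9][O-:1].CC(=O)C1=CC(=O)[CH:2]=[CH:6]C1=O>>CC(=O)C1=CC(=O)[C@H:2]2[C:5](Cl)=[N:9][O:1][C@H:6]2C1=O`, C5-C2 and O1-C6, and C5-N9 and C2-C6 each have to give up one bond. Start with `[O-:1][N+:9]#[C:5]Cl`, a nitrile oxide: a chain of chlorine, C5, N9 and O1, with a triple bond from C5 to N9, a formal plus on N9 and a formal minus on O1. Its two ends for our purposes are C5 and O1, and both have to find a new partner. The other reagent, `CC(=O)C1=CC(=O)[CH:2]=[CH:6]C1=O`, is a benzoquinone with an acetyl group: a six-membered ring with two ring carbonyl groups and two ring double bonds. One of those double bonds has the acetyl group on one carbon and a hydrogen on the other. The other double bond is C2-C6, with a hydrogen on each carbon, and that is the one the nitrile oxide takes. The two ends of it are different as drawn. The carbonyl carbon beside C6 is joined to the ring carbon with the acetyl group, while the carbonyl carbon beside C2 is joined to the ring carbon that bears a hydrogen. So the oxygen end goes to the carbon on the acetyl side, and the chlorine-bearing carbon goes to the far one. That gives `CC(=O)C1=CC(=O)[C@H:2]2[C:5](Cl)=[N:9][O:1][C@H:6]2C1=O`, where C2, C5, N9, O1 and C6 make a new five-membered ring fused to the old six-membered ring. Chlorine stays on C5, C2 and C6 each keep their hydrogen, and the acetyl group, both ring carbonyl groups and the remaining ring double bond come through untouched. At the saddle point the reacting atoms form a ring of five atoms. How high is the pass through that ring?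

No structure was relaxed in a solvent: each number there rests on single points at the gas-phase geometries and is set against the gas phase; energies are electronic, at B3LYP-D3(BJ)/def2-SVP, the barrier counted from the complex of the two partners; 0.5 kcal/mol or less counts as about the same. For the closing of this ring the calculation finds a barrier of 9.8 kcal/mol in the gas phase. In the conductor-like model acetonitrile leaves the barrier unchanged to the tenth of a kcal/mol and toluene leaves it unchanged to the tenth of a kcal/mol: both count as about the same as in the gas phase. In SMD acetonitrile lowers the barrier by 0.4 kcal/mol and toluene lowers it by 0.1 kcal/mol: both count as about the same as in the gas phase. Which of the two continuum models is used, the conductor-like one or SMD, moves the barrier by no more than 0.5 kcal/mol for either solvent. The charges are IAO charges. The labelled atoms are O1, N9 and C5 of the nitrile oxide and the ring carbons C2 and C6 of the quinone; at them C5-C2 and O1-C6 form, C5-N9 drops to a double bond and C2-C6 drops to a single bond. At the transition state the labelled atoms bear 0.20 e less charge, signs aside, than at the reactant end of the path. Of every 100 steps computed alike whose labelled atoms bear over 0.10 e less charge, signs aside, at the transition state, acetonitrile in the conductor-like model lowers the barrier in 31, leaves it about the same in 36 and raises it in 33: this step is one of the 36 with about the same barrier; in SMD acetonitrile leaves this step's barrier about the same.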